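`O=[N+]([O-])/[CH:1]=[CH:6]/[CH:5]=[CH2:8].c1coc(C[CH:9]=[O:3])c1`

Start with what sits where, class. C1 carries the nitro group and is joined by a double bond to C6. C6 is joined by a single bond to C5, and C5 is doubly bonded to C8, a bare methylene end. In the other molecule, C9 is the aldehyde carbon: it is double-bonded to O3 and carries a furylmethyl group. Here is the step as drawn: `O=[N+]([O-])/[CH:1]=[CH:6]/[CH:5]=[CH2:8].c1coc(C[CH:9]=[O:3])c1>>O=[N+]([O-])[C@H:1]1[CH:6]=[CH:5][CH2:8][C@H:9](Cc2ccco2)[O:3]1`.

As drawn, from left to right, this step is a hetero-Diels-Alder reaction of a diene with a heterodienophile.

Which bonds must change? C8-C9 forms and C1-O3 forms, closing a ring of six atoms. C9-O3 drops to a single bond, C6-C1 drops to a single bond, C8-C5 drops to a single bond, and C5-C6 rises to a double bond. The path we follow runs through the exo transition state.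

What could you say about the climb from the structures alone? The forecaster reasoned that the carbonyl pi bond was strong and that no catalyst activated the aldehyde. It expected the nitro group to bring the barrier down somewhat against a plain diene. And the energy of the whole step? The forecaster reasoned that trading a carbon-oxygen pi bond and a carbon-carbon pi bond for two new sigma bonds would pay. It expected part of that gain to go on the nitro group's lost conjugation and on eclipsing in the new ring.

Now for numbers, and you need a footing for them. The setting, unless another is named: electronic energy, ωB97M-V/def2-TZVP//B3LYP-D3(BJ)/def2-SVP, the gas phase, with a barrier measured from the separated molecules. On that footing the calculation gives a barrier of 27.7 kcal/mol at ωB97M-V/def2-TZVP//B3LYP-D3(BJ)/def2-SVP in the gas phase, in electronic energy, above the separated molecules. The blind forecast of 25.0 kcal/mol for the barrier in electronic energy above the separated molecules at ωB97M-V/def2-TZVP//B3LYP-D3(BJ)/def2-SVP in the gas phase turned out 2.7 kcal/mol too low.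

What happens when you change the kind of energy? Zero-point energy brings a barrier of 29.6 kcal/mol at ωB97M-V/def2-TZVP//B3LYP-D3(BJ)/def2-SVP in the gas phase, in electronic energy with zero-point energy, above the separated molecules. Enthalpy comes next, with a barrier of 28.7 kcal/mol at ωB97M-V/def2-TZVP//B3LYP-D3(BJ)/def2-SVP in the gas phase, in enthalpy, above the separated molecules. The free energy of activation is the difference in free energy between the transition state and the separated reactants in their standard state. The harmonic treatment gives a barrier of 42.9 kcal/mol at ωB97M-V/def2-TZVP//B3LYP-D3(BJ)/def2-SVP in the gas phase, in free energy (harmonic, 1 atm), above the separated molecules. Change the standard state and you read a barrier of 41.0 kcal/mol at ωB97M-V/def2-TZVP//B3LYP-D3(BJ)/def2-SVP in the gas phase, in free energy (harmonic, 1 M), above the separated molecules. Treat the low modes differently and you have a barrier of 44.0 kcal/mol at ωB97M-V/def2-TZVP//B3LYP-D3(BJ)/def2-SVP in the gas phase, in free energy (low modes after Grimme, 1 atm), above the separated molecules.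

And the method? Keep the structures and swap the functional and basis set. On the geometries optimised at B3LYP-D3(BJ)/def2-SVP, the saddle point's and those of the minima on both sides, the barrier in electronic energy above the separated molecules in the gas phase comes to 23.2 kcal/mol at B3LYP-D3(BJ)/def2-SVP, 22.4 kcal/mol at B3LYP-D3(BJ)/6-31G(d), 24.5 kcal/mol at M06-2X/6-31G(d), 27.9 kcal/mol at M06-2X/def2-TZVP and 27.7 kcal/mol at ωB97M-V/def2-TZVP.

Solvent comes last. Going from the gas phase to the SMD (solvation model based on density) continuum model of acetonitrile at B3LYP-D3(BJ)/def2-SVP, in electronic energy, raises the barrier, counted from the separated molecules, by 1.5 kcal/mol. Next, going from the gas phase to the SMD (solvation model based on density) continuum model of toluene at B3LYP-D3(BJ)/def2-SVP, in electronic energy, raises the barrier, counted from the separated molecules, by 1.1 kcal/mol.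

Where does the step lead? The path ends with a -30.2 kcal/mol reaction energy at ωB97M-V/def2-TZVP//B3LYP-D3(BJ)/def2-SVP in the gas phase, in electronic energy, between the minima at the two ends of the path. The blind forecast of -14.0 kcal/mol for the reaction energy in electronic energy between the separate, relaxed molecules of the two sides at ωB97M-V/def2-TZVP//B3LYP-D3(BJ)/def2-SVP in the gas phase turned out 19.5 kcal/mol too high.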